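What is the barrier of this step, `Cc1ccc([N:6]=[N+:7]=[N-:3])cc1.C/[CH:2]=[CH:8]/C=O>>Cc1ccc([N:6]2[N:7]=[N:3][C@@H:8](C=O)[C@@H:2]2C)cc1`, and what margin do I keep for a further reaction of its class?

Start with the ring of atoms in which the bonds change: at the saddle point the reacting atoms N6, N7, N3, C8 and C2 form a ring of five atoms. The step drawn here, read from left to right, is a 1,3-dipolar cycloaddition of an azide to an alkene.

The azide is `Cc1ccc([N:6]=[N+:7]=[N-:3])cc1`. It has a benzene ring that carries a methyl group and, opposite that group, a chain of three nitrogen atoms. N6 is the nitrogen attached to the benzene ring, N7 is the middle one with a formal plus charge, and N3 is the terminal one with a formal minus charge. N6-N7 and N7-N3 are both drawn as double bonds. The alkene is `C/[CH:2]=[CH:8]/C=O`, an aldehyde of four carbons. Its double bond C2-C8 is drawn trans. C2 bears a methyl group and one hydrogen, and C8 bears one hydrogen and the aldehyde group.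

Now the changes. Two bonds form: N6-C2 and N3-C8. The nitrogen on the benzene ring bonds to the carbon with the methyl group, and the terminal nitrogen bonds to the carbon with the aldehyde group. N6-N7 drops to a single bond, and C2-C8 drops to a single bond. N7-N3 is drawn as a double bond on both sides of the arrow.

The product is `Cc1ccc([N:6]2[N:7]=[N:3][C@@H:8](C=O)[C@@H:2]2C)cc1`. New in it is a ring of three nitrogens and two carbons, and it is drawn with no formal charges. N6 now bears the benzene ring and single bonds to N7 and C2, while C2 and C8 are drawn as stereocentres.

Both barriers count from the separated molecules, at B3LYP-D3(BJ)/def2-SVP in the gas phase, with geometries and harmonic frequencies of that level; in this class two molecules meet at the saddle point. The energy that vibrations keep at absolute zero, the zero-point energy, differs between starting point and saddle point: that difference is added. This reaction's barrier: 11.8 kcal/mol in electronic energy, 13.0 kcal/mol with zero-point energy; the correction is +1.2 kcal/mol. Over 470 counted reactions of the class: a median of +1.1 kcal/mol, +0.9 kcal/mol to +1.4 kcal/mol for four in five. Adding 1.1 kcal/mol to the electronic barrier of each of these reactions gave the one with zero-point energy to within 0.3 kcal/mol in at least four cases in five: the margin to keep. Here: 12.9 kcal/mol by the sum, 13.0 kcal/mol by the calculation: 0.1 kcal/mol apart, inside the margin.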